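`COc1ccccc1[C-:7]([CH:3]=[CH2:4])[N+:9]#[C:1]C`

The bonds to ask about are C1-C4, C3-C4, C7-C3 and C1-N9 in `COc1ccccc1[C-:7]([CH:3]=[CH2:4])[N+:9]#[C:1]C>>COc1ccccc1[C:7]1=[CH:3][CH2:4][C:1](C)=[N:9]1`.

As drawn, from left to right, this step is a 1,5-electrocyclisation of a C-vinyl nitrile ylide.

What is the reactant? Its reacting atoms make an open chain of five, in the order C4, C3, C7, N9, C1. The chain carries two formal charges: a minus on C7 and a plus on N9.

What sits on these atoms? C7 bears a phenyl ring with a methoxy group ortho to C7. C3 bears one hydrogen, C4 is a methylene end with two hydrogens, and C1 bears a methyl group. N9 bears no group of its own, only its links to C7 and C1.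

Which bond has to be made? C1-C4 forms, and it joins the two ends of the chain. It is the one new bond of the step.

Which bonds have to be broken? None is lost outright, and no hydrogen moves from one atom to another.

Which bonds change as drawn? C3-C4 drops to a single bond. C7-C3 rises to a double bond. C1-N9 is a triple bond as drawn in the reactant and a double bond as drawn in the product. C7-N9 is drawn as a single bond on both sides.

What is new in the product? It is neutral, and it holds a ring of five atoms with N9 as the one nitrogen. C4 is now a ring methylene, and C1 now bears its methyl group inside that ring.

Barriers from the reactant at its lowest located minimum, in electronic energy, in the gas phase, on geometries optimised at B3LYP-D3(BJ)/def2-SVP.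

The barrier of this step: 11.1 kcal/mol at B3LYP-D3(BJ)/def2-SVP; 9.0 kcal/mol at ωB97M-V/def2-TZVP; the move, -2.1 kcal/mol.

Of its class 66 steps are computed alike: for them that move has a median of -2.7 kcal/mol, and eight of ten lie between -3.4 kcal/mol and -2.2 kcal/mol: this step lies over the upper end of that span.

Add the class's median to a barrier at B3LYP-D3(BJ)/def2-SVP: in eight of ten or more of these steps the sum lay within 0.7 kcal/mol of the barrier at ωB97M-V/def2-TZVP; on a next step of the class allow for as much.

For this step too the sum came within the allowance: 8.4 kcal/mol, 0.6 kcal/mol from its barrier at ωB97M-V/def2-TZVP; that allowance is the span's longer side: a step can lie beyond the nearer end of the span and within the allowance; taken as it is, the barrier at B3LYP-D3(BJ)/def2-SVP misses that at ωB97M-V/def2-TZVP by 2.1 kcal/mol; this step is itself among the 66 steps counted.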